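`[CH2:6]=[S+:5][O-:7].FC(F)(F)c1ccc([C:1]#[CH:8])cc1>>FC(F)(F)c1ccc([C:1]2=[CH:8][O:7][S:5][CH2:6]2)cc1`

`[CH2:6]=[S+:5][O-:7].FC(F)(F)[C:1]#[CH:8]>>FC(F)(F)[C:1]1=[CH:8][O:7][S:5][CH2:6]1`

The two reactions drawn here belong to one class: read from left to right, each is a 1,3-dipolar cycloaddition of a sulfine (a thiocarbonyl oxide) to an alkyne.

Same in both, the 4-(trifluoromethyl)phenyl member and the trifluoromethyl member: the sulfine `[CH2:6]=[S+:5][O-:7]`, a three-atom chain of C6, S5 and O7. C6 is a methylene carbon, double-bonded to S5. S5 carries the formal positive charge, O7 the formal negative one. Also the same: the reacting pair of the alkyne, C1 triple-bonded to C8, where C8 is the terminal carbon and bears one hydrogen.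

Bond changes, once for both reactions: two bonds form. C6-C1 forms at one end of the sulfine, O7-C8 at the other. C6-S5 drops to a single bond and C1-C8 drops to a double bond. As drawn, no bond breaks.

The one change is the group on C1, so it sits directly on an atom that takes a new bond. In the 4-(trifluoromethyl)phenyl member, C1 carries a benzene ring through one ring carbon, and a trifluoromethyl group stands on that ring, para to that carbon. In the trifluoromethyl member, the carbon of the trifluoromethyl group is bonded straight to C1.

Products: `FC(F)(F)c1ccc([C:1]2=[CH:8][O:7][S:5][CH2:6]2)cc1` and `FC(F)(F)[C:1]1=[CH:8][O:7][S:5][CH2:6]1`. Each is a neutral five-membered ring of C1, C8, O7, S5 and C6, with the double bond between C1 and C8 and the group on C1.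

No structure is optimised anew for either level: the geometries are those of B3LYP-D3(BJ)/def2-SVP; both members' barriers are counted from the separated molecules; at 1.0 kcal/mol or less a gap counts as too close to call; the kind of energy and the medium stay the same throughout: electronic energy, in the gas phase.

The 4-(trifluoromethyl)phenyl member comes to a barrier of 23.4 kcal/mol at M06-2X/def2-TZVP, the trifluoromethyl member to one of 17.7 kcal/mol; the gap is 5.7 kcal/mol, and the lower barrier is the trifluoromethyl member's.

At ωB97M-V/def2-TZVP, the 4-(trifluoromethyl)phenyl member has a barrier of 23.3 kcal/mol and the trifluoromethyl member one of 17.8 kcal/mol; the gap is 5.5 kcal/mol, and the lower barrier is the trifluoromethyl member's.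

Going from M06-2X/def2-TZVP to ωB97M-V/def2-TZVP, the barrier of the 4-(trifluoromethyl)phenyl member moves by -0.1 kcal/mol, that of the trifluoromethyl member by +0.1 kcal/mol: the gap (the trifluoromethyl member's barrier less the 4-(trifluoromethyl)phenyl member's) goes from -5.7 kcal/mol to -5.5 kcal/mol and so moves by 0.2 kcal/mol.

For the 566 pairs counted in this class, which 461 reactions make up, 0.6 kcal/mol is the median size of a barrier's move and 0.2 kcal/mol that of a gap's; eight of ten gaps move by 0.5 kcal/mol or less; the order that is called at M06-2X/def2-TZVP, in 259 pairs, stands at ωB97M-V/def2-TZVP in 251, is turned round in none and is too close to call in 8; this pair is among those counted.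

With a further pair of the class in view, the gap at M06-2X/def2-TZVP carries over to ωB97M-V/def2-TZVP as it is, within 0.5 kcal/mol in eight cases of ten; the barriers themselves move at least twice as far: 0.6 kcal/mol in the median against 0.2 kcal/mol; what is counted is what the change of level does to a pair's gap, not the error of either level.

This pair's own move of the gap, 0.2 kcal/mol, lies within the 0.5 kcal/mol that covers eight cases of ten; the pair's order holds: the trifluoromethyl member has the lower barrier at M06-2X/def2-TZVP and at ωB97M-V/def2-TZVP.

How often such an estimate holds was counted on some computed cases of the class; for further cases it may hold less often.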